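The forecaster thought of a formyl shift as soon as it saw the two drawings. Here are the drawings themselves, so I can check my own reading later: the reactant is `C=[C:3]([CH:7]=O)/[C:2](O)=[CH:9]\N` and the product is `C=[C:3]=[C:2](O)[C@@H:9](N)[CH:7]=O`. In the reactant the formyl carbon C7 is bonded to C3. In the product it is bonded to C9, the carbon that bears the amino group. So C3-C7 breaks and C7-C9 forms. C2-C3 rises to a double bond, and C2-C9 drops to a single bond. C7, C3, C2 and C9 make up a ring of four atoms at the saddle point.

Now the reasoning behind the guesses. The forecaster reasoned that the cumulated double bonds of the product should cost energy against the conjugated reactant. It reasoned that conjugation between the amino nitrogen and the formyl group would be lost as well, a mistaken premise, since in the reactant the nitrogen's lone pair spreads into the diene but cannot reach the cross-conjugated formyl group. The forecaster concluded that the product should lie above the reactant, and that the transition state should therefore be late. For the lengths, the forecaster expected a stretched breaking bond and a forming bond that would already be rather short. On the barrier, the forecaster argued that a carbon bridging both termini of a small ring could not keep good overlap with both, so the cost should be large. It thought that the nitrogen would push density toward the carbon taking the new bond, which should take something off that cost, but this premise is probably mistaken, since an enamine nitrogen enriches the far carbon, here C2, rather than its own.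

Next, the geometry of the saddle point. The calculation gives lengths of 1.91 Å for C7-C9 and 1.93 Å for C3-C7 at the transition state. A note on terms for what comes next: by bond order is meant the Wiberg bond order in the IAO basis, by charge the IAO charge, at B3LYP-D3(BJ)/def2-SVP on the data set's geometries. The calculation gives C7-C9 with a bond order of 0.51 at the transition state and C3-C7 with a bond order of 0.49. On how far each has come: C7-C9 has made 54% of its change in bond order, and C3-C7 has made 53% of its change in bond order. The two bonds of the ring that stay bonded show up as C2-C3 with a bond order of 1.22 and C2-C9 with a bond order of 1.16. For the migrating carbon the calculation gives a charge of 0.20 e on C7, and for its two partners a charge of -0.16 e on C3 and a charge of -0.08 e on C9.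

Now the energies, and the convention comes before them: the level is B3LYP-D3/TZVP in the gas phase and the energies are given in electronic energy, unless something else is named; a barrier is counted from the reactant as the data set optimised it on its own. The energies are the RGD1 data set's own, at B3LYP-D3/TZVP; the set assigned the saddle point to this reaction with a trained classifier and reports no path followed from it at a DFT level; bond orders and charges are ours, at B3LYP-D3(BJ)/def2-SVP on the data set's geometries. For the forward step the calculation gives a barrier of 68.4 kcal/mol in electronic energy at B3LYP-D3/TZVP in the gas phase (above the reactant as the data set optimised it on its own). Between the two sides it gives a reaction energy of 22.1 kcal/mol in electronic energy at B3LYP-D3/TZVP in the gas phase (between the molecules of the two sides, each as the data set optimised it on its own). For the way back it gives a 46.3 kcal/mol reverse barrier in electronic energy at B3LYP-D3/TZVP in the gas phase (above the product as the data set optimised it on its own).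

Verdicts, item by item, for my calibration notes. On the height of the step: the blind forecast of 38.0 kcal/mol for the barrier in electronic energy at B3LYP-D3/TZVP in the gas phase (above the reactant as the data set optimised it on its own) came out 30.4 kcal/mol too low. On the look of the saddle point: the blind forecast that the transition state would be late does not hold: this is a central transition state. On the forming bond: the blind forecast of 2.05 Å for C7-C9 at the transition state came out 0.14 Å too long, which counts as a hit. On the breaking bond: the forecast of 2.15 Å for C3-C7 came out 0.22 Å too long.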